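How close must the cyclohexyl radical come to the substrate's alkene at the saddle point? The step as drawn is `[C:4]1(=[CH2:5])C(O[C@@]([C@@H](Br)C)(C1)c1ccccc1)=O.C1[CH:7]CCCC1>>C1CCCC[CH:7]1[CH2:5][C:4]1C(=O)O[C@]([C@H](C)Br)(c2ccccc2)C1`. The change drawn is an attack of a carbon radical on the unsubstituted end of an alkene that bears a carbonyl group.

Take the substrate. It carries a five-membered ring with an ester group built into it, and on the ring carbon bonded to the ring oxygen sit a phenyl group and a carbon bearing bromine. C4 is a ring atom, bonded to the carbonyl carbon, and C5 is the methylene carbon outside the ring, double-bonded to C4. In the cyclohexyl radical, the unpaired electron sits on C7. One bond forms, C5-C7, and C5-C4 becomes single. In the product, the unpaired electron sits on C4, next to the carbonyl carbon. The bromine stays on its carbon in the drawing.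

How long is the new bond at the saddle point, and how much has the alkene bond stretched there? For the alkene, the calculation yields C5-C4 measuring 1.32 Å at the start of the path. The forming bond and the alkene bond then appear as C5-C7 measuring 2.40 Å at the saddle and C5-C4 measuring 1.34 Å in the transition structure. In the product, the same two bonds appear as C5-C7 measuring 1.55 Å at the path's end and C5-C4 measuring 1.48 Å in the path's last minimum.

How high is the barrier? Now the energies, and with them the measure is gas-phase electronic energy, from the two partners' complex. A neural network potential named OrbMol v2 supplied the geometries and energies. This step comes out with a 1.5 kcal/mol barrier. Where does the step finish? The computation returns a -32.4 kcal/mol reaction energy from start to end of the path. One conformer and arrangement of the partners was followed, and a lower one is not ruled out. The potential mimics ωB97M-V/def2-TZVPD.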